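The question is which bonds change in the step `C/[N:1]=[C:5](\C1CC1)[CH-:6][N+:3]#[C:4]c1cccc(F)c1>>C[n:1]1[c:5](C2CC2)[cH:6][n:3][c:4]1-c1cccc(F)c1`, where its transition state lies and how high its barrier stands.

N1 carries a methyl group and is drawn with a double bond to C5. C5 carries a cyclopropyl group and is bonded to C6, a carbon with one hydrogen and the formal negative charge. C6 is bonded to N3, which has the formal positive charge and a triple bond to C4, and C4 carries a meta-fluorophenyl group. The open chain therefore ends in C4 and N1, and the product holds a five-membered ring of N1, C5, C6, N3 and C4. The step drawn here, read from left to right, is a ring closure of a C-imidoyl nitrile ylide to an imidazole.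

One bond forms, C4-N1. The other drawn changes run around the ring: C5-N1 drops to a single bond, C6-C5 rises to a double bond, and C4-N3, triple in the reactant, is drawn double in the product. The formal charges on C6 and N3 are absent from the product.

For what comes next, bond orders are Wiberg bond orders in the IAO basis and charges are IAO charges, at B3LYP-D3(BJ)/def2-SVP. How far apart are C4 and N1 at the saddle point, and how much of the new bond exists there? The calculation finds a C4-N1 distance of 2.75 Å at the transition state and a C4-N1 distance of 1.38 Å at the product end of the path. In terms of bond order, C4-N1 has covered 4% of the way to its product bond order at the transition state, with a C4-N1 bond order of 0.12. And the bonds around the ring? The same structure has a C6-C5 bond order of 1.15, a C4-N3 bond order of 2.20 and a C5-N1 bond order of 1.69. Where between reactant and product does this point lie? The transition state is early.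

What happens to the charges on the two atoms that are to bond? The computed path has C4 with a charge of 0.03 e at the reactant end of the path and C4 with a charge of 0.17 e at the transition state. Its partner appears as N1 with a charge of -0.34 e at the reactant end of the path and N1 with a charge of -0.36 e at the transition state.

How high is the barrier, and where does the step end? The setting, unless another is named: electronic energy, ωB97M-V/def2-TZVP//B3LYP-D3(BJ)/def2-SVP, the gas phase, with a barrier measured from the minimum at the reactant end of the path. The climb comes out as a 2.6 kcal/mol barrier above the minimum at the reactant end of the path, in electronic energy at ωB97M-V/def2-TZVP//B3LYP-D3(BJ)/def2-SVP in the gas phase. The step ends with a -68.7 kcal/mol reaction energy between the minima at the two ends of the path, in electronic energy at ωB97M-V/def2-TZVP//B3LYP-D3(BJ)/def2-SVP in the gas phase.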